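How high is the barrier between these two molecules and their products? The step as drawn is `c1ccc(C[N:4](CCC(=O)Nc2ccc3c(c2)oc(n3C)=O)C)cc1.[CH3:6][Br:8]>>n1(C)c(=O)oc2c1ccc(NC(CC[N+:4]([CH3:6])(Cc1ccccc1)C)=O)c2.[Br-:8]`. The step is a displacement of halide from an alkyl halide by a tertiary amine.

Read the drawing with care. N4 carries three carbon groups: a methyl group, a benzyl group and a two-carbon chain that runs to the amide carbonyl. The substrate holds a second nitrogen in the amide and a third in the ring, and the drawing puts the new bond on N4 alone. C6 carries three hydrogens and Br8. In the product N4 bears four carbon groups and a formal positive charge, and Br8 stands alone as bromide. Two bonds change: N4-C6 forms and C6-Br8 breaks, both at C6.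

What has to be known before any height? First, how far does C6 stand from N4 and from Br8 in the transition state? The computed structure shows an N4-C6 separation of 2.04 Å and C6-Br8 at 2.40 Å in the transition state. And what do those distances stand against in the pictures on either side? Beside them come a C6-Br8 distance of 1.95 Å at the reactant end of the path and an N4-C6 distance of 1.49 Å at the end of the path.

How much bonding do the saddle point's distances carry? One definition comes in here: charges and Wiberg bond orders were taken from GFN2-xTB. The calculation assigns a bond order of 0.32 for N4-C6 at the saddle and a bond order of 0.62 for C6-Br8. Which partner gives electrons? The substrate has given up charge at the transition state, and the bromomethane has taken up charge at the transition state.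

That leaves the opening question. Energies need a convention: counting starts at the isolated molecules, with gas-phase electronic energy, unless said otherwise. The energies and structures rest on a neural network potential named OrbMol v2. For this step the computation yields a barrier that comes to 18.5 kcal/mol. A single initial conformer lies behind the barrier. The potential approximates ωB97M-V in def2-TZVPD.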